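Looking at `CO/[C:7](=[CH:3]/[C:6](C)=[CH2:9])[CH3:1]>>CO[C:7]([CH:3]=[C:6](C)[CH3:9])=[CH2:1]`, how high is the barrier of this step, and what does its transition state look like?

The forecaster reasoned that the hydrogen on C1 would travel along the chain C1, C7, C3, C6, C9, from its first atom to its fifth. The step drawn here, read from left to right, is a [1,5]-sigmatropic hydrogen shift.

Before going further, let us read what is drawn. C7 carries the methoxy group and is bonded to the carbon C1, which holds the migrating H1. C7 is double-bonded to C3, C3 is joined to C6, and C6 carries a methyl group and a double bond to C9. Across the arrow, H1-C1 breaks and H1-C9 forms. C1-C7 and C3-C6 rise to double bonds, while C7-C3 and C6-C9 drop to single bonds.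

Now to the forecast of the height. The forecaster judged the barrier against that of the bare parent pentadiene. The forecaster argued that the methoxy group on C7 should stabilize the delocalized transition state, and that the extra methyl on C6 should add some help. The forecaster concluded that the barrier should lie slightly below that of the parent.

Next comes the forecast of the shape. The forecaster judged the step nearly thermoneutral, since the same kinds of alkene should stand on both sides. A step with so even a balance should have a central transition state, with the hydrogen roughly midway between C1 and C9. The forecaster expected both partial bonds to be stretched about equally, and expected the one to C1 to be marginally longer.

Now let us turn to the calculation, one question at a time, beginning with the two bonds to the travelling hydrogen. Take the bond that breaks. We start with H1-C1 at 1.10 Å at the reactant end of the path. The optimised structure then has H1-C1 at 1.44 Å at the transition state. The forecast of 1.43 Å for H1-C1 is 0.01 Å shorter than the calculated value and counts as a hit.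

Next take the bond that forms. Here the saddle point shows H1-C9 at 1.42 Å. The forecast of 1.41 Å for H1-C9 is 0.01 Å shorter than the calculated value and counts as a hit. The path closes with H1-C9 at 1.10 Å at the product end of the path. H1-C9 at the transition state, 1.42 Å, and H1-C1, 1.44 Å, are about the same.

Lengths are one measure of a bond, and bond orders are another. By bond order is meant the Wiberg bond order in the IAO basis, by charge the IAO charge, at B3LYP-D3(BJ)/def2-SVP. For the two bonds to the hydrogen, the saddle point carries a bond order of 0.47 for H1-C9 at the transition state and a bond order of 0.45 for H1-C1. Along the chain, the saddle point has a bond order of 1.32 for C1-C7 and a bond order of 1.44 for C3-C6. The other two chain bonds show a bond order of 1.36 for C7-C3 and a bond order of 1.34 for C6-C9.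

How far have the bonds come by this point? H1-C9 has covered 49% of the way to its product bond order, and H1-C1 has covered 53% of the way to its product bond order. The two forming and breaking bonds have made 51% of their change in bond order on average.

As to the shape of the saddle point, the blind forecast that the transition state would be central holds: this is a central transition state. At the transition state, H1-C1 and H1-C9 are about equally far along. Along the path H1-C1 and H1-C9 change together, and the path runs in one stage.

Last comes the height, the first part of your question, and for that we need a convention. The level is ωB97M-V/def2-TZVP//B3LYP-D3(BJ)/def2-SVP in the gas phase, the energies are given in electronic energy and a barrier is counted from the minimum at the reactant end of the path, unless something else is named. For the step as drawn, the calculation has a 3.4 kcal/mol reaction energy at ωB97M-V/def2-TZVP//B3LYP-D3(BJ)/def2-SVP in the gas phase, in electronic energy, between the minima at the two ends of the path. At this level and between these minima, the result lies on the uphill side of the forecast of a nearly thermoneutral step. The climb itself comes out as a 39.4 kcal/mol barrier at ωB97M-V/def2-TZVP//B3LYP-D3(BJ)/def2-SVP in the gas phase, in electronic energy, above the minimum at the reactant end of the path. The blind forecast of 34.0 kcal/mol for the barrier in electronic energy above the minimum at the reactant end of the path at ωB97M-V/def2-TZVP//B3LYP-D3(BJ)/def2-SVP in the gas phase lies 5.4 kcal/mol under the calculated value.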